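What has to be made and broken in `C/[CH:6]=[N:7]\[NH2:2].C[C:5](C)=[NH:1]>>[H]/[N:2]=[N:7]/[CH:6](C)[C:5](C)(C)[NH2:1]`? Two bonds form, C5-C6 and N1-H2, and one breaks, N2-H2. H2 leaves N2 and ends on N1. Three further bonds change order as drawn: C5-N1 drops to a single bond, C6-N7 drops to a single bond, and N2-N7 rises to a double bond.

What has to be known about the saddle point? At the saddle point the reacting atoms form a ring of six atoms: C5, C6, N7, N2, H2 and N1. That saddle point and the minima on both sides were optimised at B3LYP-D3(BJ)/def2-SVP in the gas phase, and every other level here is a single point on those geometries.

A sceptic now has two questions. How high is the barrier of this step, and how far does the number differ from level to level? Here energies are given in electronic energy at B3LYP-D3(BJ)/def2-SVP in the gas phase, unless something else is named, and a barrier is counted from the separated molecules.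

The shifts come ahead of the barriers, each asked for on its own. What does the dispersion term do to this barrier? At B3LYP-D3(BJ)/def2-SVP, in electronic energy, the D3(BJ) dispersion term lowers the barrier, counted from the separated molecules, by 8.4 kcal/mol. And what does passing from the geometry's own level to M06-2X/def2-TZVP do? Set against B3LYP-D3(BJ)/def2-SVP, M06-2X/def2-TZVP//B3LYP-D3(BJ)/def2-SVP raises the barrier, counted from the separated molecules, by 7.3 kcal/mol, both in electronic energy in the gas phase.

A shift leaves the height itself open. What stands at the geometry's own level? The calculation arrives at a barrier of 17.5 kcal/mol in electronic energy above the separated molecules at B3LYP-D3(BJ)/def2-SVP in the gas phase. What stands at B3LYP/def2-SVP? The single point there comes to a barrier of 25.9 kcal/mol in electronic energy above the separated molecules at B3LYP/def2-SVP//B3LYP-D3(BJ)/def2-SVP in the gas phase. And at M06-2X/def2-TZVP? The remaining single point gives a barrier of 24.8 kcal/mol in electronic energy above the separated molecules at M06-2X/def2-TZVP//B3LYP-D3(BJ)/def2-SVP in the gas phase.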